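What sits on the reacting atoms, before anything is assumed? The diazo ester `COC(=O)[CH:4]=[N+:3]=[N-:2]` has C4 at one end of its chain, and C4 carries an ester group and one hydrogen. From C4 the chain runs through N3 to N2, a terminal nitrogen with no substituent. The alkyne `c1cc(C[C:7]#[CH:9])co1` has two reacting carbons that differ. C9 is the terminal carbon and bears one hydrogen. C7 is the inner carbon and bears a methylene group, and that methylene links it to a furan ring.

What must be settled is which end meets which. The chain offers C4 and N2, the alkyne offers C7 and C9, and two pairings exist. One pairing, drawn as `COC(=O)[CH:4]=[N+:3]=[N-:2].c1cc(C[C:7]#[CH:9])co1>>COC(=O)[C@@H:4]1[N:3]=[N:2][C:7](Cc2ccoc2)=[CH:9]1`, forms C4-C9 and N2-C7, and the carbon bearing the furylmethyl group ends up bonded to nitrogen: this is the substituted carbon at nitrogen path. The other pairing, drawn as `COC(=O)[CH:4]=[N+:3]=[N-:2].c1cc(C[C:7]#[CH:9])co1>>COC(=O)[C@@H:4]1[N:3]=[N:2][CH:9]=[C:7]1Cc1ccoc1`, forms C4-C7 and N2-C9, and that carbon ends up bonded to C4: this is the substituted carbon at carbon path. Both products hold a ring of five atoms, and in both C4-N3 drops to a single bond and C7-C9 drops from a triple to a double bond.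

Which pairing would one pick from the structures alone? The forecaster reasoned that C4 would be the nucleophilic end of the dipole and N2 the electrophilic end. The forecaster reasoned that the largest empty-orbital coefficient of the alkyne should sit on the unsubstituted C9. The forecaster argued that bonding C4 to C7 would bring the ester and the furylmethyl group into the same region. It expected the furylmethyl group to be best accommodated next to the unsubstituted N2. The forecaster expected that the substituted carbon at nitrogen path would have the lower barrier.

Now the energies: here the level is ωB97M-V/def2-TZVP//B3LYP-D3(BJ)/def2-SVP in the gas phase, energies are told in electronic energy and a barrier is measured from the separated molecules, save where something else is named. On the barriers, the blind forecast that the substituted carbon at nitrogen path would have the lower barrier does not hold: the barrier in electronic energy above the separated molecules at ωB97M-V/def2-TZVP//B3LYP-D3(BJ)/def2-SVP in the gas phase on the substituted carbon at carbon path, 18.5 kcal/mol, and that on the substituted carbon at nitrogen path, 18.7 kcal/mol, are about the same.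

Two barriers still leave open what each saddle point looks like. What shape do the reacting atoms take there? In each transition state they form a ring of five atoms, and each is s-trans at the carbonyl group on C4. How far have the new bonds come at those points, and in what terms is that measured? The bond orders are of Wiberg's kind, in the IAO basis, at B3LYP-D3(BJ)/def2-SVP. Take the pairing of C4 with C9 and N2 with C7. C4-C9 stands at 32% of its change in bond order at the transition state of the substituted carbon at nitrogen path, and N2-C7 stands at 26% of its change in bond order. Are the two bonds kept in balance at that saddle point? It shows a synchronicity of 0.90 at the transition state of the substituted carbon at nitrogen path. What of the rival pairing, C4 with C7 and N2 with C9? C4-C7 stands at 31% of its change in bond order at the transition state of the substituted carbon at carbon path, and N2-C9 stands at 28% of its change in bond order. Its saddle point shows a synchronicity of 0.95 at the transition state of the substituted carbon at carbon path.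

Does anything separate the two barriers in earnest? How wide is the gap, taken exactly? The barrier in electronic energy above the separated molecules at ωB97M-V/def2-TZVP//B3LYP-D3(BJ)/def2-SVP in the gas phase of the substituted carbon at nitrogen path and that of the substituted carbon at carbon path lie 0.2 kcal/mol apart, which counts as about the same. The substituted carbon at carbon path and the substituted carbon at nitrogen path lie too close to name a winner.

Can the saddle points be told apart by how far the forming bonds have come on average? The mean share of their change in bond order that the two forming bonds have made at the transition state of the substituted carbon at carbon path, 29%, and that at the transition state of the substituted carbon at nitrogen path, 29%, are about the same. And where do they stand along their paths? The transition state is early in both paths.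

Do the products separate the paths? The two rings differ in where the furylmethyl group sits: on the carbon next to N2 in one, on the carbon next to C4 in the other. The reaction energy in electronic energy between the separate, relaxed molecules of the two sides at ωB97M-V/def2-TZVP//B3LYP-D3(BJ)/def2-SVP in the gas phase on the substituted carbon at carbon path, -49.8 kcal/mol, and that on the substituted carbon at nitrogen path, -49.1 kcal/mol, are about the same.

One check remains: do the barriers look any different when taken at the level of the geometries? The barrier in electronic energy above the separated molecules at B3LYP-D3(BJ)/def2-SVP in the gas phase on the substituted carbon at carbon path, 13.4 kcal/mol, and that on the substituted carbon at nitrogen path, 13.9 kcal/mol, are about the same.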